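Which bonds have to be made and broken in `ClC(Cl)(Cl)[C:3]([O:6][C@H:7](c1ccoc1)[CH:5]=[CH2:8])=[NH:4]>>ClC(Cl)(Cl)[C:3](=[O:6])[NH:4][CH2:8]/[CH:5]=[CH:7]\c1ccoc1`? N4-C8 forms and O6-C7 breaks. The drawn structures show the rest of the ring changing as well: C3-O6 rises to a double bond, N4-C3 drops to a single bond, C7-C5 gains double-bond character and C5-C8 drops to a single bond. The step drawn here, read from left to right, is a [3,3]-sigmatropic rearrangement of an allylic imidate to an amide (the Overman type). At the saddle point the reacting atoms form a ring of six atoms, in the chair shape.

Before any number is trusted, a sceptic has to ask what "the barrier" of this saddle point is. A barrier is a difference between two points, and a quoted value says nothing until its kind of energy and its zero are known. How high does the saddle point stand above the reactant? Does the answer move when the kind of energy changes, and in which direction? The starting convention has to be named plainly. The setting, unless another is named: electronic energy, ωB97M-V/def2-TZVP//B3LYP-D3(BJ)/def2-SVP, the gas phase, with a barrier measured from the reactant at its lowest located minimum. On that footing the calculation finds a 34.1 kcal/mol barrier at ωB97M-V/def2-TZVP//B3LYP-D3(BJ)/def2-SVP in the gas phase, in electronic energy, above the reactant at its lowest located minimum.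

What happens once zero-point energy comes in? The count then stands at a 32.9 kcal/mol barrier at ωB97M-V/def2-TZVP//B3LYP-D3(BJ)/def2-SVP in the gas phase, in electronic energy with zero-point energy, above the reactant at its lowest located minimum.

Enthalpy is the next kind to examine. The enthalpy of activation is the enthalpy of the saddle point minus that of the reactant, with the thermal energy and the pressure-volume term included on each side. The barrier, counted from the reactant at its lowest located minimum, falls by 1.6 kcal/mol when enthalpy takes the place of electronic energy at B3LYP-D3(BJ)/def2-SVP in the gas phase. The value itself is a 32.5 kcal/mol barrier at ωB97M-V/def2-TZVP//B3LYP-D3(BJ)/def2-SVP in the gas phase, in enthalpy, above the reactant at its lowest located minimum.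

Where does free energy put the saddle point? The answer is a 34.8 kcal/mol barrier at ωB97M-V/def2-TZVP//B3LYP-D3(BJ)/def2-SVP in the gas phase, in free energy (harmonic, 1 atm), above the reactant at its lowest located minimum. A sceptic still wants the size of that shift: the barrier, counted from the reactant at its lowest located minimum, moves by 0.7 kcal/mol when free energy (harmonic, 1 atm) takes the place of electronic energy at B3LYP-D3(BJ)/def2-SVP in the gas phase: the two values count as about the same.

What becomes of the count when the low modes get a separate treatment? That treatment brings a 33.9 kcal/mol barrier at ωB97M-V/def2-TZVP//B3LYP-D3(BJ)/def2-SVP in the gas phase, in free energy (low modes after Grimme, 1 atm), above the reactant at its lowest located minimum. The barrier, counted from the reactant at its lowest located minimum, moves by 0.2 kcal/mol when free energy (low modes after Grimme, 1 atm) takes the place of electronic energy at B3LYP-D3(BJ)/def2-SVP in the gas phase: the two values count as about the same.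

One choice remains, the standard state. Does a move of standard state alter either value? The harmonic count stands at a 34.8 kcal/mol barrier at ωB97M-V/def2-TZVP//B3LYP-D3(BJ)/def2-SVP in the gas phase, in free energy (harmonic, 1 M), above the reactant at its lowest located minimum. The low-mode count stands at a 33.9 kcal/mol barrier at ωB97M-V/def2-TZVP//B3LYP-D3(BJ)/def2-SVP in the gas phase, in free energy (low modes after Grimme, 1 M), above the reactant at its lowest located minimum.

Where, finally, does the step lead? The step has a -18.3 kcal/mol reaction energy at ωB97M-V/def2-TZVP//B3LYP-D3(BJ)/def2-SVP in the gas phase, in electronic energy, between the minima at the two ends of the path. The path ends with a -22.6 kcal/mol reaction energy at B3LYP-D3(BJ)/def2-SVP in the gas phase, in electronic energy, between the minima at the two ends of the path.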